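`CC(C)C[C@@H:9]([C:5](C)=[O:7])[SiH3:2]`

What does putting a 4-pyridyl group on C9, in place of an isobutyl group, do to the barrier of this silicon shift?

Let us begin with what the drawing tells us, taking the isobutyl member: `CC(C)C[C@@H:9]([C:5](C)=[O:7])[SiH3:2]>>CC(C)C/[CH:9]=[C:5](\C)[O:7][SiH3:2]`. C9 holds four groups: the silyl group, the isobutyl group, a hydrogen and the carbonyl carbon C5. C5 bears a methyl group and is double-bonded to O7. Reading across the arrow, Si2-O7 forms and Si2-C9 breaks. C5-O7 drops to a single bond, and C9-C5 rises to a double bond.

Now the other reactant: `C[C:5](=[O:7])[C@H:9]([SiH3:2])c1ccncc1`. Here a 4-pyridyl ring stands where the isobutyl group stood, and everything else is unchanged. The change sits directly on C9, a reacting atom that loses its bond to silicon.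

What should that do? The forecaster pictured C9 taking on a good deal of negative charge at the transition state, like a carbanion forming next to the carbonyl group. The forecaster expected the 4-pyridyl ring to spread that charge across the ring and onto its nitrogen. The forecaster argued that the isobutyl group would offer no such delocalization. The forecaster concluded that the 4-pyridyl member would have the lower barrier by a clear margin.

The level is ωB97M-V/def2-TZVP//B3LYP-D3(BJ)/def2-SVP in the gas phase and the energies are given in electronic energy, unless something else is named; a barrier is counted from the reactant at its lowest located minimum. The blind forecast that the 4-pyridyl member would have the lower barrier holds: the barrier in electronic energy above the reactant at its lowest located minimum at ωB97M-V/def2-TZVP//B3LYP-D3(BJ)/def2-SVP in the gas phase for the isobutyl member, 26.9 kcal/mol, is higher than that for the 4-pyridyl member, 23.7 kcal/mol. As to the size of the gap, the blind forecast of 5.0 kcal/mol for the gap by which the 4-pyridyl member would lie below the other, both barriers taken in electronic energy above the reactant at its lowest located minimum at ωB97M-V/def2-TZVP//B3LYP-D3(BJ)/def2-SVP in the gas phase, came out 1.8 kcal/mol too large, which counts as a hit. Read from one member to the other, the barrier in electronic energy above the reactant at its lowest located minimum at ωB97M-V/def2-TZVP//B3LYP-D3(BJ)/def2-SVP in the gas phase of the isobutyl member lies 3.2 kcal/mol above that of the 4-pyridyl member.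

Now look inside each transition state. By bond order is meant the Wiberg bond order in the IAO basis, at B3LYP-D3(BJ)/def2-SVP. The group was changed on C9, and the bond to ask about next is Si2-C9, the one that C9 gives up. Then comes Si2-O7, the bond that silicon makes at the other end of the shift. The two members are about the same in the Si2-O7 distance, the Si2-C9 distance, the share of its change in bond order that Si2-O7 has made and the share of its change in bond order that Si2-C9 has made, all at the transition state.

Within the 4-pyridyl member, how do these two bonds stand against each other? Si2-C9 and Si2-O7 are about equally far along at the transition state of the 4-pyridyl member. And where along the path does the saddle point sit? The transition state is central in both members.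

What of the far end of the step, where silicon sits on O7? The reaction energy in electronic energy between the reactant and the product, each at its lowest located minimum at ωB97M-V/def2-TZVP//B3LYP-D3(BJ)/def2-SVP in the gas phase for the isobutyl member, -8.4 kcal/mol, is higher than that for the 4-pyridyl member, -9.7 kcal/mol.

One comparison remains: the barrier in electronic energy above the reactant at its lowest located minimum at B3LYP-D3(BJ)/def2-SVP in the gas phase for the 4-pyridyl member, 26.4 kcal/mol, is lower than that for the isobutyl member, 30.6 kcal/mol.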